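`COc1cccc[c:5]1[O:8][C:1](SC)=[S:6]>>COc1cccc[c:5]1[S:6][C:1](SC)=[O:8]`

`CS[C:1](=[S:6])[O:8][c:5]1ccccc1C(=O)C(F)(F)F>>CS[C:1]([S:6][c:5]1ccccc1C(=O)C(F)(F)F)=[O:8]`

The two reactions drawn here belong to one class: read from left to right, each is a 1,3 shift of an aryl group from oxygen to sulfur in O-aryl thiono compounds.

The methoxy member and the trifluoroacetyl member share one core. Each starts from a benzene ring whose carbon C5 carries O8, and O8 is singly bonded to C1. C1 holds S6 by a double bond and also carries a methylthio group, whose sulfur stays on C1 from start to end. The reacting atoms make up a chain: C5, O8, C1, S6.

Bond changes, same for both: C5-S6 forms and C5-O8 breaks. In the drawn structures, C1-S6 drops to a single bond and O8-C1 rises to a double bond.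

The one thing that differs is a ring substituent. The methoxy member, drawn first, has a methoxy group: its oxygen is bonded to the ring and its methyl sits on that oxygen. The trifluoroacetyl member, drawn second, has a trifluoroacetyl group in that position: a ketone carbon bonded to the ring, with a trifluoromethyl group on it. In both, the group stands on the ring carbon next to C5. That puts it on a neighbour of the atom that gains and loses a bond, and on none of the reacting atoms.

Products: in each, the aryl ring is bonded through C5 to S6, and C1 is a carbonyl carbon holding O8, S6 and the methylthio group. The ring substituent stays on its carbon.

Which barrier is the lower is said only for gaps over 1.0 kcal/mol; no structure is optimised anew in the solvent model: the geometries are the gas-phase ones; all barriers here are electronic energies from one level, B3LYP-D3(BJ)/def2-SVP; the two barriers have the same kind of zero: the reactant at its lowest located minimum. In the gas phase the calculation gives 41.5 kcal/mol for the methoxy member and 36.7 kcal/mol for the trifluoroacetyl member; between the two lies a gap of 4.8 kcal/mol, the trifluoroacetyl member being the lower. The methoxy member's barrier stands at 42.2 kcal/mol and the trifluoroacetyl member's at 36.9 kcal/mol in a conductor-like polarizable continuum model of acetonitrile, a gap of 5.3 kcal/mol with the trifluoroacetyl member as the lower. Between the gas phase and the conductor-like model of acetonitrile the two barriers move by +0.7 kcal/mol (the methoxy member) and +0.2 kcal/mol (the trifluoroacetyl member); with its sign, as the trifluoroacetyl member's barrier less the methoxy member's, the gap reads -4.8 kcal/mol and then -5.3 kcal/mol: a move of 0.5 kcal/mol. Among 43 counted pairs that 48 reactions of the class form, a barrier's move has a median size of 0.3 kcal/mol, a gap's move one of 0.1 kcal/mol, and eight of ten gaps move by no more than 0.4 kcal/mol; where the gap is called in the gas phase, in 13 pairs, the order holds in the conductor-like model of acetonitrile in 13, turns in none and is too close to call in none; this pair is one of those counted. Where a further pair of the class comes in, the gap in the conductor-like model of acetonitrile is estimated as the gap in the gas phase, plus or minus 0.4 kcal/mol in eight cases of ten; the barriers themselves move at least twice as far: 0.3 kcal/mol in the median against 0.1 kcal/mol; these numbers leave aside how near the continuum model comes to the truth. For this pair the gap's move is 0.5 kcal/mol: beyond the 0.4 kcal/mol that covers eight cases of ten; the trifluoroacetyl member has the lower barrier in the gas phase and in the conductor-like model of acetonitrile alike: the order holds.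

How often such an estimate holds was counted on some computed cases of the class; for further cases it may hold less often.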